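In `CO[B:8](OC)[CH2:7]/[CH:6]=[CH:9]/Cl.FC[CH:1]=[O:3]>>CO[B:8](OC)[O:3][C@@H:1](CF)[C@@H:9](Cl)[CH:6]=[CH2:7]`, the bonds to be made are C9-C1 and B8-O3, and the bond to be broken is C7-B8. The step drawn here, read from left to right, is an allylboration of an aldehyde. The boron compound `CO[B:8]([CH2:7]/[CH:6]=[CH:9]/Cl)OC` carries two methoxy groups and a three-carbon chain on B8. In that chain, C7 is a methylene carbon bonded to B8, C6 is joined to C9 by a double bond, and C9 bears a chlorine atom, drawn trans to C7 across the double bond. The aldehyde `[O:3]=[CH:1]CF` has C1 doubly bonded to O3, and C1 also bears one hydrogen and a fluoromethyl group. As the step proceeds, C6-C7 rises to a double bond, while C9-C6 and O3-C1 each drop to a single bond. At the saddle point the reacting atoms form a ring of six atoms, with the shape of a boat. The product `[CH2:7]=[CH:6][C@H:9](Cl)[C@H:1](CF)[O:3][B:8](OC)OC` has a new terminal vinyl group, made up of C6 and C7, on C9, which still bears chlorine and is now bonded to C1. Boron now bears three oxygen atoms, and C1 and C9 are stereocentres as drawn.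

Electronic energies in the gas phase, barriers from the separated molecules; both levels on geometries from B3LYP-D3(BJ)/def2-SVP. This step's barrier reads 14.1 kcal/mol at B3LYP/def2-SVP and 5.3 kcal/mol at B3LYP-D3(BJ)/def2-SVP, a move by -8.8 kcal/mol. Over 56 steps of the class, computed alike, that change has a median of -9.2 kcal/mol; its middle eight tenths run from -10.1 kcal/mol to -7.9 kcal/mol: this step lies inside that span. The barrier at B3LYP-D3(BJ)/def2-SVP of a next step computed alike is estimated by its barrier at B3LYP/def2-SVP with the class's median added, give or take 1.3 kcal/mol: of the steps counted, eight of ten or more bear that out. Taken as it is, this step's barrier at B3LYP/def2-SVP misses the one at B3LYP-D3(BJ)/def2-SVP by 8.8 kcal/mol; once the median is added the distance is 0.4 kcal/mol (the sum: 4.9 kcal/mol): within the allowance. This step belongs to the 56 steps counted. On the same geometries the more reliable ωB97M-V/def2-TZVP gives this step a barrier of 13.0 kcal/mol.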